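We begin with what stays the same on both sides of the step: the quinuclidine cage stays on its oxadiazole ring, and the pyridine rings and the lactam ring stay whole. On the board the step reads `C1CN2CCC1[C@H](c1n[c:3]([I:2])no1)C2.[Cu:1]<-1(<-[n]2ccccc2-c2cccc[n]12)[N:4]1CCCC1=O>>[Cu:1]<-1([I:2])(<-[n]2ccccc2-c2[n]1cccc2)([c:3]1noc([C@@H]2CN3CCC2CC3)n1)[N:4]1C(CCC1)=O`. What happens here is the cleavage of an aryl-halogen bond at a neutral copper complex, an oxidative addition. Look at the reacting carbon: iodine sits on C3, and C3 lies between the ring nitrogens of the oxadiazole, while the cage hangs on the other ring carbon. What do we watch at this centre? As the drawing has it, Cu1-C3 and Cu1-I2 form while C3-I2 breaks. What sits on the metal? The ligands of Cu1 at the start include bipyridine and a deprotonated pyrrolidinone. In the lactam, N4 stands next to the carbonyl carbon. Now we set out our tools. The origin of both geometries and energies is OrbMol v2, which is a neural network potential. How do the partners meet? At the start the two drawn molecules lie together as one complex, and at the start the aryl halide lies beside the complex and is not bound to Cu1, so the barrier holds its whole approach. This is a single step of the cycle, from a complex taken as already formed. Which spin state goes on the board? The complex was treated as a singlet at all three points.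

The forecaster had the structures, the type of step, the method and a remark on the start, but no number. The forecaster reasoned that the amide nitrogen N4 and the bipyridine kept Cu1 electron-rich, ready to push density into the antibonding orbital of C3-I2. It judged that the electron-poor ring, with nitrogens flanking C3, lowered that orbital and stabilised the growing copper-carbon bond, which pointed to a modest barrier for copper, a metal that still resists giving up its filled shell. It expected the ring nitrogens to ease crowding at C3 and the remote cage to matter little electronically. It reasoned that a favourable contact in the starting complex deepened the reference. The forecaster judged the crowded product centre to be uphill, with the strong copper-aryl bond and the weak carbon-iodine bond offsetting much of that cost. It reasoned that a mildly uphill step implied a fairly late saddle point shared among Cu1, C3 and I2, with Cu1-C3 already near its final length and C3-I2 well stretched.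

Now we turn to the calculation. OrbMol v2 approximates ωB97M-V/def2-TZVPD, and a small network taught at that level on similar steps corrected its electronic energies. We read the energies first and the geometry after. The measure is gas-phase electronic energy, from the starting form, except where stated. We locate a saddle point 21.2 kcal/mol above the start in electronic energy. One conformer and arrangement of the partners was followed, and a lower one may exist. Beside it we write a barrier that comes to 22.0 kcal/mol in free energy (298 K, one atmosphere, low modes after Grimme). Thermal terms come from the potential without the correction. Counted from the start, the final form is 15.5 kcal/mol higher in electronic energy, and in free energy at 298 K the end lies at 15.2 kcal/mol against the start.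

Which bond gives way on the board? C3-I2 goes from 2.06 Å through 2.35 Å at the saddle to 3.02 Å. How do the new contacts on the metal look? Cu1-C3 is 2.01 Å in the transition structure and 1.87 Å in the product form. At the transition state Cu1-I2 is 2.54 Å, in the product form 2.50 Å. What does the lactam nitrogen do meanwhile? Cu1-N4 is 1.96 Å at the transition state and 1.91 Å in the product form. And the angles at the metal? The angle C3-Cu1-I2 is 61° in the transition structure and 86° in the product form, and the angle N4-Cu1-C3 runs from 97° at the saddle point to 87° in the product form.

Now we hold the forecast against these figures, energies first. The guess of 20.0 kcal/mol for the barrier in electronic energy was 1.2 kcal/mol too low. The guess for end minus start in electronic energy, 4.0 kcal/mol, ended up 11.5 kcal/mol too low. Then the distances. For Cu1-C3 at the saddle point the forecast was 2.00 Å, 0.01 Å too short, and for C3-I2 in the transition state the guess came to 2.40 Å, 0.05 Å too long.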